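Read as drawn, the reacting carbons of `COc1ccc([CH2:8][C:3]Cl)cc1>>COc1ccc(/[CH:8]=[CH:3]/Cl)cc1` are C3 and C8, and each carries one group besides any hydrogen and the bond to the other. C3 bears a chlorine atom; C8 bears a benzene ring with a methoxy group at the position para to C8. The step drawn here, read from left to right, is a 1,2-shift of hydrogen in a singlet carbene. The left side is a neutral carbene in which C3 is the carbene carbon: it is bonded to chlorine and to C8 and bears no hydrogen. C8 there is a methylene carbon, with H8, a second hydrogen, the ring and C3 as its four partners. The right side is an alkene whose double bond joins C8 and C3. Each of these two carbons has one hydrogen: the former H8 on C3, beside the chlorine, and the second hydrogen on C8, beside the ring. The drawing places the ring and the chlorine trans across the double bond. The new bond on the product side is H8-C3, and the bond that is gone is H8-C8: H8 passes from C8 to C3. C8-C3 rises to a double bond in the same step. One set of geometries, optimised at B3LYP-D3(BJ)/def2-SVP, serves both levels; each reaction energy is taken between the reactant and the product, each at its lowest located minimum; all energies are electronic energies in the gas phase. This step's reaction energy is -63.5 kcal/mol at M06-2X/def2-TZVP and -60.3 kcal/mol at ωB97M-V/def2-TZVP: the reaction energy shifts by +3.2 kcal/mol. Among the 117 steps counted for this class, the median shift is +2.5 kcal/mol, with eight of ten between +1.8 kcal/mol and +3.1 kcal/mol; among those counted, this step lies over that span. For a further step of this class, the reaction energy at ωB97M-V/def2-TZVP is estimated as the one at M06-2X/def2-TZVP plus 2.5 kcal/mol, with a margin of 0.7 kcal/mol, as far as that span reaches from the median; that margin is on the change of level alone. On this step: -63.5 kcal/mol plus 2.5 kcal/mol gives -61.0 kcal/mol; at ωB97M-V/def2-TZVP the calculation gives -60.3 kcal/mol, 0.7 kcal/mol away, inside the margin; since the margin is the span's longer side, a step beyond the end nearer the median can still lie inside it.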